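`C/[N:3]=[CH:1]/[CH:6]=[C:9](/c1ccccc1F)[CH3:4]>>C[NH:3]/[CH:1]=[CH:6]\[C:9](c1ccccc1F)=[CH2:4]`

`C/[N:3]=[CH:1]/[CH:6]=[C:9](/[N+](=O)[O-])[CH3:4]>>C[NH:3]/[CH:1]=[CH:6]\[C:9]([N+](=O)[O-])=[CH2:4]`

One class holds both reactions shown: taken from left to right as drawn, either one is a [1,5] sigmatropic shift of hydrogen from a methyl group, cis to the imine carbon and facing the lone pair of nitrogen, to the nitrogen of a 1-azadiene, giving a dienamine.

One thing differs between the two structures: the group on C9, a 2-fluorophenyl ring in the 2-fluorophenyl member, a nitro group in the nitro member. The ring is bonded to C9 through a carbon, the nitro group through its own nitrogen, which is not N3. Everything else I can read for both at once. Left-hand side: the chain N3, C1, C6, C9 with C1-N3 and C9-C6 drawn double, a methyl group on N3, and on C9 a second methyl group, whose carbon is C4 and which carries H4. Right-hand side: a dienamine, with the former H4 on N3 and C4 now a methylene end. Bond changes, told once for both: H4-N3 is the new bond, H4-C4 is lost. C4-C9 rises to a double bond, and so does C6-C1; C9-C6 drops to a single bond, and so does C1-N3. Where the group sits: on C9 on the left-hand side and on C9 on the right-hand side, so directly on an atom whose bonds change. From C9, C4 is one bond away and N3 three bonds along the chain.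

Lower means more negative or less positive, and a lower member is named only where the two differ by more than 1.0 kcal/mol; the level B3LYP-D3(BJ)/def2-SVP and electronic energy are common to the four reaction energies; one definition serves both members: right-hand side less left-hand side, taken between the reactant and the product, each at its lowest located minimum; structures are not part of the comparison: reactants and products are the gas-phase ones in both media.

In the gas phase the 2-fluorophenyl member shows a reaction energy of 3.1 kcal/mol, the nitro member one of 2.7 kcal/mol; the two differ by 0.4 kcal/mol: too close to call.

In a conductor-like polarizable continuum model of acetonitrile, 2.7 kcal/mol is computed as the reaction energy of the 2-fluorophenyl member, 4.3 kcal/mol as that of the nitro member; the two differ by 1.6 kcal/mol, with the 2-fluorophenyl member the lower.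

The difference, the nitro member's reaction energy less the 2-fluorophenyl member's, is what a formal exchange would cost or give: the nitro member's reaction forwards together with the 2-fluorophenyl member's backwards.

Between the gas phase and the conductor-like model of acetonitrile the shifts in reaction energy are -0.4 kcal/mol for the 2-fluorophenyl member, +1.6 kcal/mol for the nitro member: the difference goes from -0.4 kcal/mol to +1.6 kcal/mol, a change of 2.0 kcal/mol.

From 120 reactions of this class 146 pairs were formed and counted: by size, reaction energies shift by 0.7 kcal/mol in the median and differences change by 0.9 kcal/mol; eight in ten differences change by no more than 1.9 kcal/mol; a lower member is named in the gas phase in 95 pairs; in the conductor-like model of acetonitrile that member stays lower in 87, gives way in none, and the call is too close in 8; the pairs counted for the class include this pair.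

In the case of one more pair from this class, the difference in the gas phase is kept as the estimate in the conductor-like model of acetonitrile, with 1.9 kcal/mol either way covering eight cases out of ten; in 87 of the 95 ranked pairs the lower member stays the same; single reaction energies are shifted no more than differences in this class: 0.7 kcal/mol against 0.9 kcal/mol in the median; whether the continuum model is right in itself, these counts do not say.

For this pair the rule is off by 2.0 kcal/mol, a miss outside the 1.9 kcal/mol that covers eight pairs in ten; the call is too close in the gas phase; in the conductor-like model of acetonitrile the lower reaction energy belongs to the 2-fluorophenyl member.

How often such an estimate holds was counted on some computed cases of the class; for further cases it may hold less often.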